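`C[B:3](C)[C:6](C)(C)[C:9](C1OCCO1)=[O:5]`

First, what the drawing itself allows. B3 carries two methyl groups and is bonded to C6, which carries two methyl groups of its own. Next to C6 stands C9, the carbonyl carbon, double-bonded to O5 and joined to a ring carbon. That ring has five members, two of them oxygen. The step as drawn is `C[B:3](C)[C:6](C)(C)[C:9](C1OCCO1)=[O:5]>>C[B:3](C)[O:5][C:9](C1OCCO1)=[C:6](C)C`. Which bonds must change? B3-O5 forms and B3-C6 breaks. C9-O5 drops to a single bond, and C6-C9 rises to a double bond.

As drawn, from left to right, this step is a 1,3-shift of boron from carbon to oxygen in an alpha-boryl ketone.

What would someone make of these structures with no numbers at hand? From these structures one would expect a single passage through one transition state, with no intermediate. The forecaster reasoned that a bond from boron to oxygen would be far stronger than one from boron to a fully substituted carbon. The forecaster concluded that the product would be much more stable and that the transition state should therefore come early, with the boron only beginning to lean toward oxygen. The forecaster pictured the empty orbital on B3 reaching for O5 first; it reasoned that B3-C6 would let go only then. It assumed that the pull toward the product would keep the barrier down.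

Now the calculation, checked point by point. What follows is electronic energy at B3LYP-D3(BJ)/def2-SVP in the gas phase, with each barrier counted from the minimum at the reactant end of the path, wherever nothing else is named. Bond orders are Wiberg bond orders in the IAO basis.

How many stages does the path really have? The blind forecast that the path would run in one stage holds: along the path the bonds change in one stage.

Where along the stretch does the transition state stand? 40% of the stretch of the path in which the bonds change lies before the transition state. And what do B3-O5 and B3-C6 look like there? Once 40% of the stretch of the path in which the bonds change lies behind, the electronic energy at B3LYP-D3(BJ)/def2-SVP in the gas phase has come to 10.2 kcal/mol above the minimum at the reactant end of the path; B3-O5 measures 1.59 Å (bond order 0.69), B3-C6 measures 1.89 Å (0.54).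

How high is that summit when checked at a second level? The calculation arrives at a barrier of 9.4 kcal/mol at ωB97M-V/def2-TZVP//B3LYP-D3(BJ)/def2-SVP in the gas phase, in electronic energy, above the minimum at the reactant end of the path. Beside it stands the path's own figure, a barrier of 10.2 kcal/mol at B3LYP-D3(BJ)/def2-SVP in the gas phase, in electronic energy, above the minimum at the reactant end of the path. The blind forecast of 20.0 kcal/mol for the barrier in electronic energy above the minimum at the reactant end of the path at B3LYP-D3(BJ)/def2-SVP in the gas phase was 9.8 kcal/mol too high.

How far on are the bond changes at that saddle point? The blind forecast that the transition state would be early does not hold: judged by how far the bond changes have come at the transition state, 49% on average (under 40% early, over 60% late), the transition state is central; the per cent of the stretch says where it lies on the way, which is another measure.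

Then the sequence at B3: where does each bond reach the midpoint of its change? B3-O5 reaches half of its change at 34% of the stretch of the path in which the bonds change; B3-C6 reaches half of its change at 43% of that stretch. The blind forecast that B3-O5 would change before B3-C6 along the path has the numbers leaning for it: they put B3-O5 ahead, though not by enough on every measure for a firm call.

What remains of B3-C6 further on, and how does B3-O5 stand? Once 98% of the stretch of the path in which the bonds change lies behind, the electronic energy at B3LYP-D3(BJ)/def2-SVP in the gas phase has come to 12.4 kcal/mol below the minimum at the reactant end of the path; B3-O5 measures 1.40 Å (bond order 1.07), B3-C6 measures 2.82 Å (0.03). The path goes on beyond the point at 98% of that stretch: the energy there is still 15.0 kcal/mol above the minimum at the product end of the path. The calculation assigns the step a reaction energy of -27.4 kcal/mol at B3LYP-D3(BJ)/def2-SVP in the gas phase, in electronic energy, between the minima at the two ends of the path.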